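A forecaster saw the structures of this step and the bonds that change, and saw none of the calculated numbers. The reaction as drawn is `C1[NH+:5](CCC1)[C@](OCC(F)(F)F)([C@H](C(C)C)N[C@@H](C(Nc1nc(-c2cc(C)n(C)c2C)cs1)=O)N)[O-:6].c1c[c:4](=[O:10])[nH:2]cc1>>c1sc(nc1-c1c(C)n(C)c(C)c1)NC(=O)[C@@H](N)N[C@@H](C(C)C)[C@@]([N:5]1CCCC1)([OH:6])OCC(F)(F)F.[c:4]1([n:2]cccc1)[OH:10]`.

The change drawn is a proton relay through 2-pyridone which converts a zwitterionic tetrahedral adduct into the neutral form.

In the substrate, one carbon bears O6 with a formal negative charge, the ring nitrogen N5 with a formal positive charge and the hydrogen H5, and also the trifluoroethoxy group. N5 belongs to a five-membered ring. The pyridone carries H2 on N2 and O10 on C4. Two bonds form, O6-H2 and H5-O10, and two break, N5-H5 and N2-H2. O10-C4 drops to a single bond.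

The forecaster reasoned that the separated charges would make the substrate a very high-energy form in the gas phase. It judged O6 to be strongly basic. The forecaster argued that the proton on N5 should be quite acidic, with N5 on a carbon carrying two oxygens. The forecaster concluded that neutralising both charges should be strongly downhill, even after paying for the hydroxypyridine tautomer, which it mistook for the less favoured one; as a free molecule in the gas phase, that tautomer is slightly the more stable. The forecaster expected a very early, low barrier, with much of the cost in tightening contacts between the partners. Thermal and zero-point corrections for the light hydrogens should lower it further, the forecaster assumed.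

The forecaster expected the transfer to be concerted but asynchronous. The forecaster pictured O6 pulling H2 first. That should leave developing anionic character in the pyridone ring and should make O10 more basic. O10 would then draw H5 away from N5, the forecaster reasoned. The highest point was expected on the H5 motion. The forecaster thought that so exothermic a step should keep H5 closer to N5 than to O10. The forecaster expected N5-H5 to be moderately stretched beyond a normal ammonium bond. It expected H5-O10 to be a short, compressed contact.

The source of the geometries and energies is OrbMol v2, which is a neural network potential. Barriers count from the path's first minimum, as gas-phase free energy (298 K and 1 atm, low modes treated after Grimme); in that minimum the molecules lie together as a single complex. The step comes with a -1.9 kcal/mol reaction energy, between the two end minima, where the products remain together as one complex. At this level, and between these minima, the step is less downhill than the forecaster expected. The computation yields a 1.9 kcal/mol barrier, and the blind forecast of 3.0 kcal/mol for the barrier lies 1.1 kcal/mol over the calculated value. The start is one located arrangement of the partners, in one conformer, which need not be the lowest.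

GFN2-xTB gave the Wiberg bond orders. The hydrogen H2 comes first. The reactants have N2-H2 at 1.05 Å at the path's start. The saddle point shows N2-H2 at 1.33 Å at the transition state, with a bond order of 0.38 for N2-H2. On the oxygen side of H2, the computed structure shows O6-H2 measuring 1.16 Å at the saddle, with a bond order of 0.48 for O6-H2. In the product, this bond has O6-H2 of length 0.98 Å at the product end of the path. The ring carbon-oxygen bond shows a bond order of 1.36 for O10-C4 in the transition structure.

Next is the hydrogen H5. For N5-H5, the saddle point shows a bond order of 0.70 for N5-H5. The reactants have an N5-H5 separation of 1.04 Å in the path's first minimum, and the saddle point has an N5-H5 separation of 1.09 Å at the saddle point. The forecast of 1.20 Å for N5-H5 is 0.11 Å longer than the calculated value. For H5-O10, the computed structure has a bond order of 0.18 for H5-O10. The product has H5-O10 at 1.00 Å at the end of the path, and the saddle point has an H5-O10 distance of 1.51 Å in the transition state; the forecast of 1.35 Å for H5-O10 is 0.16 Å shorter than the calculated value. The guess that the highest point would lie on the H5 motion did not hold: at the saddle H2 is in mid-transfer, while H5 is still on N5. The potential approximates ωB97M-V/def2-TZVPD. To agree with DFT on similar steps, the energy of the saddle point was lowered by three tenths of a kcal/mol.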